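Which bonds form and which break? Look at `[NH:7]=[CH2:9].[H]/N=[C:1](O)/[CH:10]=N/[H]>>[H]/N=[C:1](\O)[CH2:9][NH:7]/[CH:10]=N\[H]`, the first reaction, and at `N[CH:8]=[O:4].NNC[CH3:11]>>NNC[CH2:11][CH:8](N)[OH:4]`, the second reaction, and keep your finger on the labels while you read.

Take the first reaction. Two bonds form and one breaks. C9-C1 forms: C9, a methylene carbon with a double bond to nitrogen, attaches to C1, the carbon that bears the hydroxyl group. N7-C10 forms too: N7, the nitrogen on that same double bond, attaches to C10, a carbon that carries a hydrogen and a double bond to a nitrogen of its own. C1-C10 breaks, and the link between those neighbouring carbons is gone. C9-N7 drops to a single bond. Trace these atoms round and you get a closed path through C1, C10, N7 and C9: at the transition state the reacting atoms form a ring of four atoms.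

Now the molecules behind those labels. The one with N7 and C9 is a bare carbon-nitrogen double bond, with hydrogens on both atoms. Its partner is built on the pair C1 and C10. C1 carries the hydroxyl group and a doubly bonded nitrogen with a hydrogen on it, and C10 carries its own hydrogen and its own doubly bonded nitrogen, also with a hydrogen on it.

What is there at the end that was absent at the start? In the product, C1 and C10 have parted. The methylene group C9 and the nitrogen N7 now stand between them, and the chain runs C1, C9, N7, C10. The hydroxyl group and the doubly bonded nitrogen stay on C1, and the other doubly bonded nitrogen stays on C10. Every hydrogen in the drawing remains on the atom that carried it at the start.

Turn to the second reaction. Here too two bonds form and one breaks. C8-C11 forms: C8 is the carbon of a carbonyl group, and it also bears an amino group and a hydrogen, while C11 is the open end of a carbon chain in the other molecule. O4-H11 forms and C11-H11 breaks: H11 leaves C11 and ends up on the oxygen O4. C8-O4 drops to a single bond. The reacting atoms again form a ring of four atoms at the transition state, this time through C8, O4, H11 and C11.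

The molecule that gives up H11 is a two-carbon chain with C11 at one end and a hydrazine group, two nitrogens in a row, at the other. In the product C8 holds the amino group, its hydrogen, a new hydroxyl group made of O4 and the former H11, and the chain through C11. The hydrazine group stays untouched at the other end of that chain.

Read the two drawings against each other. In both, a new carbon-carbon bond appears, and a double bond from carbon to another heavy atom opens to a single bond. In the first reaction the bond that breaks joins carbon to carbon, and in the second reaction it joins carbon to hydrogen. The groups differ too: a hydroxyl group and doubly bonded nitrogens in one drawing, a carbonyl group, an amino group and a hydrazine group in the other.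

Now hold both reactions next to each other once more: in the second reaction a hydrogen is among the atoms whose bonds form or break, in the first reaction none is; both start from two molecules and end as one; the two are paired because their electronic barriers lie within 5.0 kcal/mol, their heavy atoms within three, they share no molecule and are not of one class.

Look next at where the hydrogens sit in the drawings: at the start of the first reaction on every nitrogen, on the oxygen, on the methylene carbon and on C10, and at the start of the second reaction on every nitrogen, on the carbonyl carbon and along the carbon chain.

Each barrier is counted from the separated molecules; all stand at ωB97M-V/def2-TZVP on geometries from B3LYP-D3(BJ)/def2-SVP in the gas phase. A frequency calculation at B3LYP-D3(BJ)/def2-SVP gives the zero-point and thermal terms; the temperature is 298.15 K.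

From electronic energy to free energy, the first reaction's barrier in kcal/mol reads 75.1 (electronic energy), 75.4 (zero-point energy added), 74.3 (enthalpy), 87.1 (free energy, harmonic, 1 atm), 85.3 (free energy, low modes after Grimme, 1 M).

For the second reaction, in kcal/mol: 76.1 in electronic energy, 74.7 with zero-point energy, 74.1 as an enthalpy, 86.0 as a free energy (harmonic, 1 atm), 84.6 as a free energy (low modes after Grimme, 1 M).

At 298.15 K a move of the standard state from 1 atm to 1 M takes 1.9 kcal/mol (RT ln 24.46) off both free-energy barriers: two molecules become one saddle point in each reaction. Apart from the standard state, the last step moves the first reaction's barrier by +0.1 and the second's by +0.5 kcal/mol: the low modes' treatment after Grimme.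

The two barriers lie within 1.0 kcal/mol of each other at both ends of the series, in electronic energy and in free energy (low modes after Grimme, 1 M). Zero-point energy gives +1.7, the step to enthalpy -0.5, the step to free energy +0.9 and the last step -0.4 kcal/mol to the first reaction's barrier less the second's: in sum +1.7 kcal/mol, from -1.0 kcal/mol in electronic energy to +0.7 kcal/mol in free energy (low modes after Grimme, 1 M); a plus raises the first reaction's barrier against the second's. The largest of the four parts is that of zero-point energy; that step leads in 57 of every 100 pairs of this kind (a hydrogen at the changing bonds in one reaction alone; both from two molecules to one) chosen as this one is, computed alike, in which one step leads at all. Adding zero-point energy moves the second reaction's barrier by -1.4 and the first reaction's by +0.3 kcal/mol: the second reaction's step is the lower.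

C11-H11 sits at the open end of the carbon chain in the second reaction as drawn, on the carbon that carries no nitrogen.

The drawings show seven bonds to hydrogen at the start of the first reaction and eleven at the start of the second. The first reaction has seven modes above 2,500 cm-1 in the two separate molecules and seven at the saddle point; the second has eleven and ten; in both the first count equals the number of bonds to hydrogen atoms; C11-H11, the one bond to hydrogen that breaks in the second reaction, stands beside one such mode that is missing at its saddle point; the first reaction has no bond to hydrogen that breaks and keeps every such mode. Of the two zero-point steps the modes above 2,500 cm-1 give -0.6 in the first reaction and -4.7 kcal/mol in the second, the lower in the second reaction; all other modes together give +0.9 in the first and +3.3 kcal/mol in the second. The zero-point step is the lower where a hydrogen is among the atoms whose bonds form or break, as in 67 of 100 pairs of this kind; here every pair of the kind is counted, whichever step leads, and only the two zero-point steps are compared. Stretches of bonds to hydrogen make up the modes above 2,500 cm-1; the second reaction's saddle point has one such stretch fewer than the two separate molecules, that of the bond to hydrogen that breaks, and that stretch's zero-point energy comes off the barrier; the modes above 2,500 cm-1 put 4.1 kcal/mol between the two zero-point steps, and all other modes together close 2.4 kcal/mol of that gap again.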